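In `C[CH:5]=[C:9]=O` a methyl group and a hydrogen sit on C5, and C5 is doubly bonded to C9, which in turn is doubly bonded to an oxygen. In `ClC=[C:8]=[O:4]` C8 is doubly bonded to O4 and to a neighbouring carbon that bears a chlorine atom and a hydrogen. The reaction as drawn joins the two: `C[CH:5]=[C:9]=O.ClC=[C:8]=[O:4]>>C[C@H:5]1[C:9](=O)[O:4]/[C:8]1=C\Cl`. As drawn, from left to right, this step is a [2+2] cycloaddition of two ketenes to a 4-alkylidene beta-lactone (the diketene type). C5-C8 forms and C9-O4 forms; C5-C9 drops to a single bond and C8-O4 drops to a single bond. The product holds a four-membered ring of C5, C9, O4 and C8, with the methyl group on C5, a carbonyl oxygen on C9 and the chlorine-bearing carbon doubly bonded to C8.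

The saddle point of this step and the minima on both sides were optimised at B3LYP-D3(BJ)/def2-SVP; every other level here is a single point on those geometries. How high does the barrier stand at each level? What reaction energy does each level give? And how far does each barrier lie from the one at the level of the geometry? Barriers are counted from the separated molecules; unless something else is named they are given in electronic energy, in the gas phase, at B3LYP-D3(BJ)/def2-SVP. The barrier in electronic energy above the separated molecules in the gas phase, always with the saddle point and the minima on both sides as optimised at B3LYP-D3(BJ)/def2-SVP, comes to 10.9 kcal/mol at B3LYP-D3(BJ)/def2-SVP, 13.7 kcal/mol at B3LYP/6-31G(d), 16.1 kcal/mol at B3LYP/def2-SVP, 10.7 kcal/mol at M06-2X/6-311+G(d,p), 7.2 kcal/mol at PBE0-D3(BJ)/def2-TZVP and 12.2 kcal/mol at ωB97X-D/def2-SVP.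

Now the reaction energies, taken in the same order of levels. The step itself comes with a reaction energy in electronic energy between the separate, relaxed molecules of the two sides at B3LYP-D3(BJ)/def2-SVP in the gas phase that comes to -35.7 kcal/mol. The next two single points give a reaction energy in electronic energy between the separate, relaxed molecules of the two sides at B3LYP/6-31G(d)//B3LYP-D3(BJ)/def2-SVP in the gas phase that comes to -33.7 kcal/mol and a reaction energy in electronic energy between the separate, relaxed molecules of the two sides at B3LYP/def2-SVP//B3LYP-D3(BJ)/def2-SVP in the gas phase that comes to -31.8 kcal/mol. The remaining three give a reaction energy in electronic energy between the separate, relaxed molecules of the two sides at M06-2X/6-311+G(d,p)//B3LYP-D3(BJ)/def2-SVP in the gas phase that comes to -34.9 kcal/mol, a reaction energy in electronic energy between the separate, relaxed molecules of the two sides at PBE0-D3(BJ)/def2-TZVP//B3LYP-D3(BJ)/def2-SVP in the gas phase that comes to -39.4 kcal/mol and a reaction energy in electronic energy between the separate, relaxed molecules of the two sides at ωB97X-D/def2-SVP//B3LYP-D3(BJ)/def2-SVP in the gas phase that comes to -40.6 kcal/mol.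

The shifts of the barrier against the geometry's own level come in the same order. Set against B3LYP-D3(BJ)/def2-SVP, B3LYP/6-31G(d)//B3LYP-D3(BJ)/def2-SVP raises the barrier, counted from the separated molecules, by 2.8 kcal/mol, both in electronic energy in the gas phase. Set against B3LYP-D3(BJ)/def2-SVP, B3LYP/def2-SVP//B3LYP-D3(BJ)/def2-SVP raises the barrier, counted from the separated molecules, by 5.2 kcal/mol, both in electronic energy in the gas phase. Next, set against B3LYP-D3(BJ)/def2-SVP, M06-2X/6-311+G(d,p)//B3LYP-D3(BJ)/def2-SVP moves the barrier, counted from the separated molecules, by 0.2 kcal/mol, which counts as about the same, both in electronic energy in the gas phase. Then, set against B3LYP-D3(BJ)/def2-SVP, PBE0-D3(BJ)/def2-TZVP//B3LYP-D3(BJ)/def2-SVP lowers the barrier, counted from the separated molecules, by 3.7 kcal/mol, both in electronic energy in the gas phase. Finally, set against B3LYP-D3(BJ)/def2-SVP, ωB97X-D/def2-SVP//B3LYP-D3(BJ)/def2-SVP raises the barrier, counted from the separated molecules, by 1.3 kcal/mol, both in electronic energy in the gas phase.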